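Start with what sits on the reacting atoms in `CC(C)(C)[N+:8]([B-:7](F)(F)[CH2:3][CH:4]=[CH2:2])=[CH2:6]>>CC(C)(C)[N:8]([B:7](F)F)[CH2:6][CH2:2][CH:4]=[CH2:3]`. On the left, B7 carries two fluorines and the chain that begins at C3. C3 is joined to C4, and C4 is joined to the methylene end C2 by a double bond. N8 carries a tert-butyl group, is bonded to B7 and holds the methylene C6 by a double bond. Boron is drawn with a formal minus charge, nitrogen with a formal plus charge.

Now compare the right side. C2-C6 forms and C3-B7 breaks. C4-C3 rises to a double bond, while C2-C4 and N8-C6 each drop to a single bond. As drawn, from left to right, this step is a transfer of the allyl group from boron to the imine carbon within the adduct of an allylborane with an imine, over a ring of six, giving an aminoborane. The transition state is a chair.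

What does it cost to reach that saddle point? And when you say "the barrier", which number do you mean? You need a convention: unless the sentence names something else, read every energy as electronic energy at ωB97M-V/def2-TZVP on geometries from B3LYP-D3(BJ)/def2-SVP in the gas phase and every barrier as measured from the reactant at its lowest located minimum. On that footing, the step has a barrier of 11.6 kcal/mol in electronic energy above the reactant at its lowest located minimum at ωB97M-V/def2-TZVP//B3LYP-D3(BJ)/def2-SVP in the gas phase.

What happens when you leave the bare electronic energy? Take zero-point energy next: the calculation arrives at a barrier of 12.0 kcal/mol in electronic energy with zero-point energy above the reactant at its lowest located minimum at ωB97M-V/def2-TZVP//B3LYP-D3(BJ)/def2-SVP in the gas phase. Seen from the geometry level, at B3LYP-D3(BJ)/def2-SVP in the gas phase, electronic energy with zero-point energy in place of electronic energy moves the barrier, counted from the reactant at its lowest located minimum, by 0.4 kcal/mol: the two values count as about the same.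

Then comes enthalpy. The enthalpy of activation is the difference in enthalpy between the transition state and the reactant, with zero-point and thermal energy included. Here you get a barrier of 11.1 kcal/mol in enthalpy above the reactant at its lowest located minimum at ωB97M-V/def2-TZVP//B3LYP-D3(BJ)/def2-SVP in the gas phase. At B3LYP-D3(BJ)/def2-SVP in the gas phase, enthalpy in place of electronic energy moves the barrier, counted from the reactant at its lowest located minimum, by 0.5 kcal/mol: the two values count as about the same.

And free energy? The step comes out with a barrier of 13.6 kcal/mol in free energy (harmonic, 1 atm) above the reactant at its lowest located minimum at ωB97M-V/def2-TZVP//B3LYP-D3(BJ)/def2-SVP in the gas phase. At B3LYP-D3(BJ)/def2-SVP in the gas phase, free energy (harmonic, 1 atm) in place of electronic energy raises the barrier, counted from the reactant at its lowest located minimum, by 2.0 kcal/mol.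

What about the low modes? Treated after Grimme, they give a barrier of 13.1 kcal/mol in free energy (low modes after Grimme, 1 atm) above the reactant at its lowest located minimum at ωB97M-V/def2-TZVP//B3LYP-D3(BJ)/def2-SVP in the gas phase. At B3LYP-D3(BJ)/def2-SVP in the gas phase, free energy (low modes after Grimme, 1 atm) in place of electronic energy raises the barrier, counted from the reactant at its lowest located minimum, by 1.5 kcal/mol.

Next, the standard state. Switch it, and the harmonic treatment gives a barrier of 13.6 kcal/mol in free energy (harmonic, 1 M) above the reactant at its lowest located minimum at ωB97M-V/def2-TZVP//B3LYP-D3(BJ)/def2-SVP in the gas phase. The low-mode treatment gives a barrier of 13.1 kcal/mol in free energy (low modes after Grimme, 1 M) above the reactant at its lowest located minimum at ωB97M-V/def2-TZVP//B3LYP-D3(BJ)/def2-SVP in the gas phase.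

From where do you count? So far the zero has been the reactant at its lowest located minimum. The minimum at the reactant end of the path is a starting point of its own. Count from there, and you have a barrier of 10.3 kcal/mol in electronic energy above the minimum at the reactant end of the path at ωB97M-V/def2-TZVP//B3LYP-D3(BJ)/def2-SVP in the gas phase.

Where does the step lead? The smaller basis gives a reaction energy that comes to -22.8 kcal/mol in electronic energy between the minima at the two ends of the path at B3LYP-D3(BJ)/def2-SVP in the gas phase. The step has a reaction energy that comes to -23.5 kcal/mol in electronic energy between the minima at the two ends of the path at ωB97M-V/def2-TZVP//B3LYP-D3(BJ)/def2-SVP in the gas phase.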